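How high is the barrier of this step, and how far does that number differ from one level of theory to another?

Let's begin with the two molecules. In `N#CC[N:4]=[N+:2]=[N-:7]`, a cyanomethyl group sits on N4, the end of the chain N4, N2, N7; N2 bears the formal plus charge and N7 the formal minus. In `N#C[C:1](C#N)=[CH2:6]`, C1 carries two cyano groups and C6 is a methylene end.

The step as drawn is `N#CC[N:4]=[N+:2]=[N-:7].N#C[C:1](C#N)=[CH2:6]>>N#CC[N:4]1[N:2]=[N:7][CH2:6][C:1]1(C#N)C#N`.

As drawn, from left to right, this step is a 1,3-dipolar cycloaddition of an azide to an alkene.

Two bonds form, N4-C1 and N7-C6. C1-C6 drops to a single bond, and so does N4-N2. The product has a five-membered ring, with both cyano groups on C1.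

The saddle point and the minima on both sides were optimised at B3LYP-D3(BJ)/def2-SVP, and every other level here is a single point on those geometries. That leaves three questions. How high is the barrier on these structures? What does each other level give? How far does each result stand from the starting number?

For the energies, unless something else is named, barriers are counted from the separated molecules and given in electronic energy, in the gas phase, at B3LYP-D3(BJ)/def2-SVP. The starting number is a 13.2 kcal/mol barrier at B3LYP-D3(BJ)/def2-SVP in the gas phase, in electronic energy, above the separated molecules.

A first single point gives a 20.0 kcal/mol barrier at B3LYP/def2-SVP//B3LYP-D3(BJ)/def2-SVP in the gas phase, in electronic energy, above the separated molecules. Changing the basis set brings a 12.1 kcal/mol barrier at B3LYP-D3(BJ)/6-31G(d)//B3LYP-D3(BJ)/def2-SVP in the gas phase, in electronic energy, above the separated molecules. Keeping that basis set and changing the method brings a 16.2 kcal/mol barrier at M06-2X/6-31G(d)//B3LYP-D3(BJ)/def2-SVP in the gas phase, in electronic energy, above the separated molecules. The next single point yields a 15.2 kcal/mol barrier at PBE0-D3(BJ)/def2-TZVP//B3LYP-D3(BJ)/def2-SVP in the gas phase, in electronic energy, above the separated molecules. The series closes with a 17.0 kcal/mol barrier at ωB97X-D/def2-SVP//B3LYP-D3(BJ)/def2-SVP in the gas phase, in electronic energy, above the separated molecules.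

What about the other end of the path, where the ring has closed? On the optimised structures, the starting entry is a -17.6 kcal/mol reaction energy at B3LYP-D3(BJ)/def2-SVP in the gas phase, in electronic energy, between the separate, relaxed molecules of the two sides. The first single point has a -10.3 kcal/mol reaction energy at B3LYP/def2-SVP//B3LYP-D3(BJ)/def2-SVP in the gas phase, in electronic energy, between the separate, relaxed molecules of the two sides. With the basis set changed, the entry is a -18.8 kcal/mol reaction energy at B3LYP-D3(BJ)/6-31G(d)//B3LYP-D3(BJ)/def2-SVP in the gas phase, in electronic energy, between the separate, relaxed molecules of the two sides. Then comes a -24.5 kcal/mol reaction energy at M06-2X/6-31G(d)//B3LYP-D3(BJ)/def2-SVP in the gas phase, in electronic energy, between the separate, relaxed molecules of the two sides. After that stands a -20.1 kcal/mol reaction energy at PBE0-D3(BJ)/def2-TZVP//B3LYP-D3(BJ)/def2-SVP in the gas phase, in electronic energy, between the separate, relaxed molecules of the two sides. The series closes with a -24.2 kcal/mol reaction energy at ωB97X-D/def2-SVP//B3LYP-D3(BJ)/def2-SVP in the gas phase, in electronic energy, between the separate, relaxed molecules of the two sides.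

Now return to the barrier, and take the levels in the same order. To begin, set against B3LYP-D3(BJ)/def2-SVP, B3LYP/def2-SVP//B3LYP-D3(BJ)/def2-SVP raises the barrier, counted from the separated molecules, by 6.8 kcal/mol; both barriers are in electronic energy in the gas phase. Next, set against B3LYP-D3(BJ)/def2-SVP, M06-2X/6-31G(d)//B3LYP-D3(BJ)/def2-SVP raises the barrier, counted from the separated molecules, by 3.0 kcal/mol; both barriers are in electronic energy in the gas phase. Then, set against B3LYP-D3(BJ)/def2-SVP, PBE0-D3(BJ)/def2-TZVP//B3LYP-D3(BJ)/def2-SVP raises the barrier, counted from the separated molecules, by 2.0 kcal/mol; both barriers are in electronic energy in the gas phase. Finally, set against B3LYP-D3(BJ)/def2-SVP, ωB97X-D/def2-SVP//B3LYP-D3(BJ)/def2-SVP raises the barrier, counted from the separated molecules, by 3.8 kcal/mol; both barriers are in electronic energy in the gas phase.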